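As drawn, the reactant `C=[C:2](/[CH:6]=[CH:8]\N)[CH:9](O)[OH:4]` carries two hydroxyl groups on C9, one of them through O4, which bears H4. C9 is joined to C2, which also holds a terminal methylene group through a double bond. C2 is linked to C6, and C6 is doubly bonded to C8, the carbon that carries the amino group.

Which bonds must change to give `[O:4]=[CH:9]O` and `C=[C:2]=[CH:6][CH2:8]N`? C8-H4 forms, while O4-H4 breaks and C9-C2 breaks. C9-O4 rises to a double bond, C2-C6 rises to a double bond, and C6-C8 drops to a single bond. The reacting atoms H4, O4, C9, C2, C6 and C8 form a ring of six atoms at the transition state.

What would one expect from the structures alone? The forecaster reasoned that the amino group should make C8 ready to accept the hydrogen, a mistaken premise, since in an enamine the nitrogen makes the far carbon, here C6, the nucleophilic one. It thought that the second hydroxyl group on C9 should help the cleavage next to it. Against this, the forecaster argued that building a cumulated pair of double bonds at C2 should add to the cost. Weighing the three, the forecaster expected a barrier set by a demanding thermal fragmentation that the two groups it took to be helpful would ease.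

On the sequence, the forecaster reasoned that the heavy atoms would have to carry C8 toward the hydrogen, so that the bond from oxygen to hydrogen should weaken ahead of the new bond from carbon to hydrogen. The forecaster assumed that splitting one molecule into two fragments should cost energy, so it expected a transition state about midway. The forecaster pictured hydrogen transfer and cleavage passing over one saddle point, so the path would run in a single stage.

Two conventions come before the numbers. For the energies, unless something else is named, an energy here is an electronic energy at B3LYP-D3(BJ)/def2-SVP in the gas phase, and a barrier is counted from the minimum at the reactant end of the path. For the bonds, bond orders are Wiberg bond orders in the IAO basis and charges are IAO charges.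

Where do the three atom pairs stand on the reactant side of the path? In the calculation, at 25% of the stretch of the path in which the bonds change the electronic energy at B3LYP-D3(BJ)/def2-SVP in the gas phase is 27.2 kcal/mol above the minimum at the reactant end of the path, with C8-H4 at 1.78 Å (bond order 0.08), O4-H4 at 0.98 Å (0.77), C9-C2 at 1.78 Å (0.82).

How high is the top? The computed path passes over a 53.1 kcal/mol barrier in electronic energy above the minimum at the reactant end of the path at B3LYP-D3(BJ)/def2-SVP in the gas phase. A single-point energy on the same geometry yields a 58.6 kcal/mol barrier in electronic energy above the minimum at the reactant end of the path at ωB97M-V/def2-TZVP//B3LYP-D3(BJ)/def2-SVP in the gas phase. Concerning the height, the blind forecast of 38.0 kcal/mol for the barrier in electronic energy above the minimum at the reactant end of the path at B3LYP-D3(BJ)/def2-SVP in the gas phase lies 15.1 kcal/mol under the calculated value.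

Where along the way does that top lie? The blind forecast that the transition state would be central holds: judged by how far the bond changes have come, the transition state is central.

Which of the two bonds to H4 moves ahead of the other? As for the sequence, the forecast that O4-H4 would change before C8-H4 along the path stays open: the calculation does not settle it.

Does the path show any pause between the hydrogen transfer and the cleavage? On the shape of the path, the forecast that the path would run in one stage holds: along the path the bonds change in one stage.

What remains to look at is the product end, where the former H4 sits on C8 and the two fragments part across C9-C2. There, at 97% of the stretch of the path in which the bonds change the electronic energy at B3LYP-D3(BJ)/def2-SVP in the gas phase is 32.7 kcal/mol above the minimum at the reactant end of the path, with C8-H4 at 1.11 Å (bond order 0.87), O4-H4 at 1.90 Å (0.04), C9-C2 at 2.40 Å (0.07).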